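In the nitrone `C1CC[CH:3]=[N+:8]([O-:9])C1` the reacting carbon C3 carries one hydrogen and one ring methylene and is doubly bonded to N8, which also bears O9. N8 has the formal positive charge, O9 the formal negative charge, and the six-membered ring holds both N8 and C3. In the alkene `C/[CH:4]=[CH:2]\C(F)(F)F` the double bond joins C4, which carries the methyl group, to C2, which carries the trifluoromethyl group. The carbon end C3 and the oxygen end O9 can add across C2-C4 in two orientations. In one orientation C3-C2 forms and O9-C4 forms, which places the methyl-bearing carbon at oxygen, as in `C1CC[CH:3]=[N+:8]([O-:9])C1.C/[CH:4]=[CH:2]\C(F)(F)F>>C[C@@H:4]1[O:9][N:8]2CCCC[C@H:3]2[C@@H:2]1C(F)(F)F`. In the other orientation C3-C4 forms and O9-C2 forms, which places the methyl-bearing carbon at carbon, as in `C1CC[CH:3]=[N+:8]([O-:9])C1.C/[CH:4]=[CH:2]\C(F)(F)F>>C[C@@H:4]1[C@H:3]2CCCC[N:8]2[O:9][C@@H:2]1C(F)(F)F`. In both orientations C3-N8 drops to a single bond and C2-C4 drops to a single bond. Each orientation comes in an exo and an endo form, named for the methyl group, and the four paths carry these names: exo and endo methyl-bearing carbon at oxygen, exo and endo methyl-bearing carbon at carbon.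

From the structures one would expect the trifluoromethyl group to pull density out of C2. The forecaster reasoned that the oxygen end would then prefer to bond to C2 and that C3 would go to C4, but was probably mistaken to treat C2 as the electrophilic end, which in a trifluoromethyl alkene is usually the far carbon, here C4. The forecaster argued that C3 would take the smaller methyl-bearing carbon because it stood inside the ring next to a methylene group. Both arguments should favour the paths that pair C3 with C4 and O9 with C2. The forecaster judged that the reversed orientation would have clearly higher barriers. The exo approach was thought to keep the trifluoromethyl group away from the ring. The forecaster expected that each exo path would have a lower barrier than its endo partner. Unless the sentence names something else, read every energy as electronic energy at ωB97M-V/def2-TZVP on geometries from B3LYP-D3(BJ)/def2-SVP in the gas phase and every barrier as measured from the separated molecules. On the sequence of barriers, the blind forecast that the barriers would rise in the order the exo methyl-bearing carbon at carbon path, the endo methyl-bearing carbon at carbon path, the exo methyl-bearing carbon at oxygen path and the endo methyl-bearing carbon at oxygen path does not hold: in rising order of the barrier in electronic energy above the separated molecules at ωB97M-V/def2-TZVP//B3LYP-D3(BJ)/def2-SVP in the gas phase: the exo methyl-bearing carbon at oxygen path, 4.3 kcal/mol; the endo methyl-bearing carbon at oxygen path, 8.9 kcal/mol; the endo methyl-bearing carbon at carbon path, 13.2 kcal/mol, and the exo methyl-bearing carbon at carbon path, 13.3 kcal/mol, about the same.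

For the transition states that come next, bond orders are Wiberg bond orders in the IAO basis, at B3LYP-D3(BJ)/def2-SVP. The optimised structures begin with 2.26 Å for C3-C2 and 2.02 Å for O9-C4 at the transition state of the exo methyl-bearing carbon at oxygen path. C3-C2 has made 36% of its change in bond order, and O9-C4 has made 41% of its change in bond order. The transition state of the exo methyl-bearing carbon at oxygen path is early. The same two bonds stand at 2.20 Å for C3-C2 and 1.92 Å for O9-C4 at the transition state of the endo methyl-bearing carbon at oxygen path. C3-C2 has made 41% of its change in bond order, and O9-C4 has made 49% of its change in bond order. The transition state of the endo methyl-bearing carbon at oxygen path is central. In the other orientation the optimised structure has 2.12 Å for C3-C4 and 2.11 Å for O9-C2 at the transition state of the exo methyl-bearing carbon at carbon path. C3-C4 has made 42% of its change in bond order, and O9-C2 has made 34% of its change in bond order. The transition state of the exo methyl-bearing carbon at carbon path is early. Its endo counterpart has 2.09 Å for C3-C4 and 2.01 Å for O9-C2 at the transition state of the endo methyl-bearing carbon at carbon path. C3-C4 has made 49% of its change in bond order, and O9-C2 has made 42% of its change in bond order. The transition state of the endo methyl-bearing carbon at carbon path is central.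

The barriers can now be set side by side. The exo methyl-bearing carbon at oxygen path is favoured over the endo methyl-bearing carbon at oxygen path, of the paths computed. In the calculation, the barrier in electronic energy above the separated molecules at ωB97M-V/def2-TZVP//B3LYP-D3(BJ)/def2-SVP in the gas phase of the exo methyl-bearing carbon at oxygen path lies 4.6 kcal/mol below that of the endo methyl-bearing carbon at oxygen path. Set against the paths of the other orientation, the barrier in electronic energy above the separated molecules at ωB97M-V/def2-TZVP//B3LYP-D3(BJ)/def2-SVP in the gas phase of the exo methyl-bearing carbon at oxygen path lies 8.9 kcal/mol below that of the endo methyl-bearing carbon at carbon path. In the same comparison, the barrier in electronic energy above the separated molecules at ωB97M-V/def2-TZVP//B3LYP-D3(BJ)/def2-SVP in the gas phase of the exo methyl-bearing carbon at oxygen path lies 9.0 kcal/mol below that of the exo methyl-bearing carbon at carbon path. The four paths span a range of 9.0 kcal/mol between the lowest and the highest value of the barrier in electronic energy above the separated molecules at ωB97M-V/def2-TZVP//B3LYP-D3(BJ)/def2-SVP in the gas phase in the series.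

Each path ends in its own fused bicyclic product: `C[C@@H]1ON2CCCC[C@H]2[C@@H]1C(F)(F)F`, `C[C@H]1ON2CCCC[C@H]2[C@H]1C(F)(F)F`, `C[C@H]1[C@H]2CCCCN2O[C@H]1C(F)(F)F` and `C[C@@H]1[C@H]2CCCCN2O[C@@H]1C(F)(F)F`. For these four products, in rising order of the reaction energy in electronic energy between the separate, relaxed molecules of the two sides at ωB97M-V/def2-TZVP//B3LYP-D3(BJ)/def2-SVP in the gas phase: the exo methyl-bearing carbon at oxygen path, -38.0 kcal/mol, and the endo methyl-bearing carbon at oxygen path, -37.3 kcal/mol, about the same; the endo methyl-bearing carbon at carbon path, -35.2 kcal/mol, and the exo methyl-bearing carbon at carbon path, -34.5 kcal/mol, about the same. Does the reaction energy go along with the barrier here? Among the four paths, in every pair that differs in both, the lower barrier in electronic energy above the separated molecules at ωB97M-V/def2-TZVP//B3LYP-D3(BJ)/def2-SVP in the gas phase goes with the lower reaction energy between the separate, relaxed molecules of the two sides; in one further pair the barrier differs though the reaction energy does not.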